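Take the step as drawn: `[Pd:2](<-[P:4](C(C)(C)C)(c1ccccc1-c1ccccc1)C(C)(C)C)([Cl:1])[CH2:5][CH2:3]c1cn([C@@H]2O[C@@H]([C@H]([C@H]2O)O)CO)c2c1c(=O)[nH]cn2>>[PdH:2]<-1([Cl:1])(<-[CH2:5]=[CH:3]1c1cn(c2c1c(=O)[nH]cn2)[C@H]1[C@H](O)[C@H](O)[C@H](O1)CO)<-[P:4](C(C)(C)C)(C(C)(C)C)c1ccccc1-c1ccccc1`

Start at the hydroxymethyl group on the five-membered sugar ring, which also carries two hydroxyl groups, and cross to the ring nitrogen of the fused heteroaryl system, where a five-membered ring shares an edge with a six-membered ring bearing a carbonyl group. Leave the five-membered ring at C3, which holds H3 and is bonded to C5, and C5 is bonded to Pd2. In the starting complex Pd2 holds a biphenylyl di-tert-butylphosphine and chloride. At the start H3 and C3 are held by Pd2 in an agostic contact, which the drawing leaves out. As drawn, the step is a beta-hydride elimination at palladium. In the drawing Pd2-H3 forms while C3-H3 breaks; C3 joins Pd2 as part of the bound alkene. The energies and coordinates were produced by OrbMol v2, a neural network potential. On Pd2, C5 lies opposite P4 at the start and the former H3 opposite Cl1 at the end, and no rearranged form was examined. This is one step of the cycle, from a complex treated as formed.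

Shown the drawing, the kind of step and a note on the starting form, and no number, the forecaster reasoned from the contact already in place. H3 and C3 both touched Pd2, with the bond between them stretched, and no ligand had to leave, so it judged that a small motion within the four-membered ring of Pd2, C5, C3 and H3 would suffice and that the barrier would be low. It took C5 opposite P4 as a strained pairing of strong donors, and it thought that chloride, a weak donor opposite the incoming hydride, helped the hydride form, while the bulky phosphine left the agostic site open. The electron-rich fused ring on C3 seemed to weaken the bond to H3 by easing partial positive charge at C3, and the new alkene gained conjugation with that ring, though its side-on hold on Pd2 gave part of that back. It expected the crowded hydride product to lie slightly uphill of the start, as the agostic contact was already quite stabilising. At the saddle point it pictured a metal-hydrogen distance almost that of a finished hydride and a carbon-hydrogen bond largely broken.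

The distances come first. Before the step C3-H3 is 1.19 Å, at the saddle point 1.63 Å; on C3-H3 at the saddle point the forecaster offered 1.48 Å, which is 0.15 Å too short. Pd2-H3 is 1.56 Å at the saddle and 1.52 Å after the step; the guess for Pd2-H3 at the transition state, 1.60 Å, lay 0.04 Å too long. Pd2-C3 is 2.34 Å before the step and 2.28 Å in the transition state. Pd2-C5 is 2.00 Å before the step, 2.13 Å in the transition state and 2.37 Å after the step, and at the transition state Pd2-P4 is 2.36 Å; it is 2.43 Å before the step and 2.27 Å after the step. At the saddle point Pd2-Cl1 reads 2.40 Å; it is 2.35 Å before the step and 2.43 Å after the step. C5-C3 runs from 1.48 Å through 1.40 Å in the transition state to 1.35 Å. OrbMol v2 was fitted to ωB97M-V/def2-TZVPD, and a small network trained at this level on like steps corrected the electronic energies. The electronic energies hold no zero-point energy, and a hydrogen moves in this step. Values are gas-phase electronic energy, measured from the first minimum, unless noted. The calculation finds a 2.4 kcal/mol barrier in electronic energy. One initial conformer lies behind the barrier. On the barrier in electronic energy the forecaster gave 5.0 kcal/mol, which is 2.6 kcal/mol too high. The second minimum sits 2.5 kcal/mol below the first in electronic energy; the guess of 2.5 kcal/mol for end minus start in electronic energy lay 5.0 kcal/mol too high. Thermal terms were taken from the uncorrected potential. The step has a free energy barrier of 1.6 kcal/mol at 298 K and one atmosphere (low modes after Grimme), and in free energy at 298 K, the end minus the start is -3.3 kcal/mol. One barrier of the step, forward or back, is near the error of the method.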